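`C/[N:9]=[CH:5]/[CH:8]=[CH:7]\[O:6][C:1](=O)c1ccc([N+](=O)[O-])cc1>>C[N:9](/[CH:5]=[CH:8]\[CH:7]=[O:6])[C:1](=O)c1ccc([N+](=O)[O-])cc1`

`COc1ccc([C:1](=O)[O:6]/[CH:7]=[CH:8]\[CH:5]=[N:9]\C)cc1>>COc1ccc([C:1](=O)[N:9](C)/[CH:5]=[CH:8]\[CH:7]=[O:6])cc1`

The pair shown is made of two reactions of a single class: each time, from left to right as drawn, a 1,5-shift of an acyl group from oxygen to nitrogen.

The two structures differ in one group: the 4-nitrophenyl member carries a nitro group on its benzene ring where the 4-methoxyphenyl member carries a methoxy group. On the left-hand side of each reaction stands an open chain. N9, which bears a methyl group, is double-bonded to C5; C5 is single-bonded to C8, C8 is double-bonded to C7, and C7 is bonded to O6. O6 is the single-bonded oxygen of an ester group, whose carbonyl carbon C1 carries the substituted benzene ring. On the right-hand side stands an isomer of that chain: C1 is part of an amide group on N9, and the chain ends at C7 in an aldehyde group.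

Between the two sides, N9-C1 forms and O6-C1 breaks. C5-C8 rises to a double bond, and C7-O6 rises to a double bond. N9-C5 drops to a single bond, and C8-C7 drops to a single bond.

On both sides of each reaction, the changed group stands on the ring carbon opposite the one bonded to C1. That places it further off from the atoms whose bonds change, with the benzene ring lying between it and C1.

One definition serves both members: right-hand side less left-hand side, taken between the reactant and the product, each at its lowest located minimum; the four numbers rest on the structures optimised at B3LYP-D3(BJ)/def2-SVP; which member has the lower, that is the more negative, reaction energy is said only for differences above 1.0 kcal/mol; the four reaction energies are electronic energies, computed for the gas phase.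

The 4-nitrophenyl member has a reaction energy of -6.3 kcal/mol at B3LYP-D3(BJ)/def2-SVP, the 4-methoxyphenyl member one of -6.9 kcal/mol; with a difference of 0.6 kcal/mol no lower member is named.

Taken at B3LYP-D3(BJ)/def2-TZVP, the reaction energy is -4.8 kcal/mol in the 4-nitrophenyl member's case and -6.3 kcal/mol in the 4-methoxyphenyl member's, so that the 4-methoxyphenyl member lies 1.5 kcal/mol lower.

Run the 4-methoxyphenyl member's reaction forwards and the 4-nitrophenyl member's backwards, on paper: the energy of that exchange is the 4-methoxyphenyl member's reaction energy less the 4-nitrophenyl member's.

From B3LYP-D3(BJ)/def2-SVP to B3LYP-D3(BJ)/def2-TZVP, +1.5 kcal/mol is the shift of the 4-nitrophenyl member's reaction energy and +0.6 kcal/mol that of the 4-methoxyphenyl member's; that takes the difference from -0.6 kcal/mol to -1.5 kcal/mol: a change of 0.9 kcal/mol.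

In this class, where 171 pairs of 150 reactions are counted, by size, reaction energies shift by 1.3 kcal/mol in the median and differences change by 0.6 kcal/mol; eight in ten differences change by no more than 1.3 kcal/mol; 109 pairs can be ranked at B3LYP-D3(BJ)/def2-SVP, and at B3LYP-D3(BJ)/def2-TZVP the ranking is unchanged in 97, reversed in none and lost, as too close, in 12; this pair is one of the pairs counted for the class.

In the case of one more pair from this class, no correction is applied: the difference at B3LYP-D3(BJ)/def2-SVP is taken over at B3LYP-D3(BJ)/def2-TZVP, and eight times out of ten that misses by 1.3 kcal/mol or less; in 97 of the 109 ranked pairs the lower member stays the same; for a single reaction energy the median shift is 1.3 kcal/mol: at least twice a difference's 0.6 kcal/mol; agreement between the two settings is counted; the accuracy of either level is a separate matter.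

The rule, applied to this pair, misses by 0.9 kcal/mol, within the 1.3 kcal/mol allowed; at B3LYP-D3(BJ)/def2-SVP no lower member can be named, while at B3LYP-D3(BJ)/def2-TZVP the 4-methoxyphenyl member lies lower.

How often such an estimate holds was counted on some computed cases of the class; for further cases it may hold less often.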